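`CC/[C:2]([CH3:9])=[CH:4]/[CH:5]=[O:1]>>CC[C:2](=[CH2:9])/[CH:4]=[CH:5]\[OH:1]`

`Clc1ccc(/[C:2]([CH3:9])=[CH:4]/[CH:5]=[O:1])cc1>>Clc1ccc([C:2](=[CH2:9])/[CH:4]=[CH:5]\[OH:1])cc1`

As drawn, from left to right, either reaction is a [1,5] sigmatropic shift of hydrogen from a methyl group, cis to the carbonyl group, to the oxygen of an enone or enal, giving a dienol.

What stays the same in both reactions is the chain that runs from the methyl carbon C9 through C2 and C4 to the aldehyde carbon C5 and its oxygen O1. Each reactant is an enal: C2 and C4 are joined by a double bond, C5 carries one hydrogen and the carbonyl oxygen O1, and C9 is a methyl group on C2. In the ethyl member and in the 4-chlorophenyl member alike, the bond H9-O1 forms and the bond H9-C9 breaks. Along the chain, C9-C2 rises to a double bond, C2-C4 drops to a single bond, C4-C5 rises to a double bond and C5-O1 drops to a single bond. The one group that is changed is the remaining substituent on C2: an ethyl group in the ethyl member, a 4-chlorophenyl group in the 4-chlorophenyl member. C2 neither gains nor loses a bond to hydrogen; it is bonded directly to C9, the carbon that gives up H9, and the changed group stands on this neighbouring atom. Each product is a dienol, with a methylene end at C9 on C2 and a hydroxyl group, O1 bearing the former H9, on C5.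

Two barriers that lie 1.0 kcal/mol or less apart count as too close to call; both media use one set of geometries, optimised in the gas phase; a barrier means, for both members, the height above the reactant at its lowest located minimum; the numbers compared are electronic energies at B3LYP-D3(BJ)/def2-SVP.

In the gas phase one finds a barrier of 27.8 kcal/mol for the ethyl member and of 26.2 kcal/mol for the 4-chlorophenyl member; the 4-chlorophenyl member's is the lower by 1.6 kcal/mol.

In a conductor-like polarizable continuum model of acetonitrile the calculation gives 28.9 kcal/mol for the ethyl member and 27.4 kcal/mol for the 4-chlorophenyl member; the gap is 1.5 kcal/mol, and the lower barrier is the 4-chlorophenyl member's.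

Set against the gas phase, the conductor-like model of acetonitrile moves the ethyl member's barrier by +1.1 kcal/mol and the 4-chlorophenyl member's by +1.2 kcal/mol; with its sign, as the 4-chlorophenyl member's barrier less the ethyl member's, the gap reads -1.6 kcal/mol and then -1.5 kcal/mol: a move of 0.1 kcal/mol.

Over 75 counted pairs, made of 67 reactions of this class, the same change of medium moves a barrier by 1.1 kcal/mol in the median and a pair's gap by 0.1 kcal/mol, sizes without sign; eight of ten gaps move by 0.3 kcal/mol or less; the order that is called in the gas phase, in 28 pairs, stands in the conductor-like model of acetonitrile in 23, is turned round in none and is too close to call in 5; this pair is among those counted.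

Turning to a further pair of the class, what the gap is in the gas phase serves as the estimate in the conductor-like model of acetonitrile, and eight of ten stay within 0.3 kcal/mol of that; a single barrier is another matter: its median move, 1.1 kcal/mol, is at least twice the gap's, 0.1 kcal/mol; none of these numbers says how accurate the continuum model is.

Worked on this pair: a move of 0.1 kcal/mol, within the allowance of 0.3 kcal/mol; the pair's order holds: the 4-chlorophenyl member has the lower barrier in the gas phase and in the conductor-like model of acetonitrile.

How often such an estimate holds was counted on some computed cases of the class; for further cases it may hold less often.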